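`O=C1CC[N+:9](=[CH2:5])[N-:7]1.CC(C)([N+](=O)[O-])[CH:6]=[O:3]`

Study notes, one step. Bonds to make: C5-C6 and N7-O3, in `O=C1CC[N+:9](=[CH2:5])[N-:7]1.CC(C)([N+](=O)[O-])[CH:6]=[O:3]>>CC(C)([N+](=O)[O-])[C@H:6]1[CH2:5][N:9]2CCC(=O)[N:7]2[O:3]1`. Alongside them, C5-N9 drops to a single bond and C6-O3 drops to a single bond. The step drawn here, read from left to right, is a 1,3-dipolar cycloaddition of an azomethine imine to a carbonyl group. This way round is one of two ways in which these two partners could add; calculation alone does not settle which way such partners take in an experiment. Partner A is `[CH2:5]=[N+:9]1CCC(=O)[N-:7]1`, which bears C5, N7 and N9, and partner B is `CC(C)([CH:6]=[O:3])[N+](=O)[O-]`, which bears O3 and C6.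

Now the drawing. Partner A is a five-membered ring with a ring carbonyl group. N7 carries the formal negative charge and is bonded to the carbonyl carbon. N9 carries the formal positive charge and holds the methylene end, C5. In partner B, C6 is the aldehyde carbon, and its neighbour is a carbon bearing two methyl groups and a nitro group. The product has two five-membered rings that share the nitrogen-nitrogen bond.

Open questions: which new bond has come further at the transition state, where does that point lie on the path, which partner gives electrons, how high is the barrier, and where does the step end?

A note on terms for what comes next: by bond order is meant the Wiberg bond order in the IAO basis, by charge the IAO charge, at B3LYP-D3(BJ)/def2-SVP. The optimised exo transition state, with a single imaginary frequency of 88i cm-1, has C5-C6 at 1.72 Å and N7-O3 at 2.13 Å at the transition state. For comparison, the finished ring has C5-C6 measuring 1.57 Å at the product end of the path and N7-O3 measuring 1.57 Å.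

So which new bond has come further? C5-C6 is further along than N7-O3 at the transition state. In numbers, the bond order of C5-C6 at the transition state, 0.74, is larger than that of N7-O3, 0.32. Measured against the whole path, C5-C6 has made 78% of its change in bond order at the transition state, while N7-O3 has made 40% of its change in bond order. What about the two old double bonds? The same structure has a C5-N9 bond order of 1.11 and a C6-O3 bond order of 1.29.

Where does this point lie? The saddle point is central, with a synchronicity of 0.67 at the transition state.

Which partner gives electrons? The frontier orbitals are the place to start: the gap from the HOMO of partner B to the LUMO of partner A at B3LYP-D3(BJ)/def2-SVP, 6.0 eV, is larger than the gap from the HOMO of partner A to the LUMO of partner B at B3LYP-D3(BJ)/def2-SVP, 4.0 eV. The charges on the saddle structure answer it directly: partner A has given up 0.35 e of charge at the transition state, and partner B has taken up 0.35 e of charge at the transition state. The nitrogen of the ring shows this too, going from -0.34 e on N7 at the reactant end of the path to -0.14 e on N7 at the transition state.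

Last, the energies. Here the level is B3LYP-D3(BJ)/def2-TZVP//B3LYP-D3(BJ)/def2-SVP in the gas phase, energies are told in electronic energy and a barrier is measured from the complex of the two partners, save where something else is named. The calculation gives a barrier of 22.8 kcal/mol at B3LYP-D3(BJ)/def2-TZVP//B3LYP-D3(BJ)/def2-SVP in the gas phase, in electronic energy, above the complex of the two partners. The step ends with a reaction energy of 22.0 kcal/mol at B3LYP-D3(BJ)/def2-TZVP//B3LYP-D3(BJ)/def2-SVP in the gas phase, in electronic energy, between the minima at the two ends of the path. This step's reaction energy is better taken from ωB97M-V/def2-TZVP, which on the same geometries gives +11.2 kcal/mol.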